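Let us start with what sits on the reacting atoms in `C/[N:1]=[N+:2](\C)[N-:9]C(=O)CC#N.[CH:8]#[CH:6]>>C[N:1]1[N:2](C)[N:9](C(=O)CC#N)[CH:6]=[CH:8]1`. N1 carries a methyl group and a double bond to N2, N2 carries the second methyl group and the positive charge, and N9 carries the negative charge and an acyl group whose chain ends in a cyano group. C6 and C8 of acetylene carry hydrogen and nothing else.

The step drawn here, read from left to right, is a 1,3-dipolar cycloaddition of an azimine to an alkyne.

Two bonds form, N1-C8 and N9-C6, and a ring of five atoms closes in `CN1C=CN(C(=O)CC#N)N1C`.

From the structures alone the forecaster reasoned that the acyl group should pull the charge of N9 into its carbonyl and blunt that end of the dipole. The forecaster thought the cyano group would pull the same way but weakly. The two methyl groups were expected to donate mildly. The forecaster judged acetylene an unactivated partner that would favour neither orbital pairing. A bent dipole should need little distortion, and that should keep the barrier from climbing as it would for a linear dipole. For the overall energy the forecaster reasoned that two strong nitrogen-carbon sigma bonds would replace one pi bond of acetylene and the weak pi bond between N1 and N2. It expected a cost from lost delocalization and from lone-pair repulsion along the three adjacent nitrogens. The forecaster concluded that the reaction should be strongly exothermic.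

We fix the convention now: the level is ωB97M-V/def2-TZVP//B3LYP-D3(BJ)/def2-SVP in the gas phase and the energies are given in electronic energy, unless something else is named; a barrier is counted from the separated molecules.

How high is the saddle point? The calculation gives a barrier in electronic energy above the separated molecules at ωB97M-V/def2-TZVP//B3LYP-D3(BJ)/def2-SVP in the gas phase that comes to 11.6 kcal/mol. The blind forecast of 18.0 kcal/mol for the barrier in electronic energy above the separated molecules at ωB97M-V/def2-TZVP//B3LYP-D3(BJ)/def2-SVP in the gas phase lies 6.4 kcal/mol over the calculated value.

Where does the count start? The same saddle point carries a barrier in electronic energy above the complex of the two partners at ωB97M-V/def2-TZVP//B3LYP-D3(BJ)/def2-SVP in the gas phase that comes to 16.5 kcal/mol. We can also ask how far apart the two zeros lie on the geometry's own method. Counted from the complex of the two partners the barrier in electronic energy at B3LYP-D3(BJ)/def2-SVP in the gas phase is 6.3 kcal/mol higher than counted from the separated molecules. Keep basis-set superposition in mind: with a double-zeta basis, partners that sit close use each other's basis functions, so the complex and the saddle point both come out a few kcal/mol too low relative to the separated molecules.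

Now we hold the geometries still and change the method. On the geometries optimised at B3LYP-D3(BJ)/def2-SVP, the saddle point's and those of the minima on both sides, the barrier in electronic energy above the separated molecules in the gas phase comes to 6.4 kcal/mol at B3LYP-D3(BJ)/def2-SVP, 8.1 kcal/mol at M06-2X/6-31G(d), 9.3 kcal/mol at ωB97X-D/def2-SVP and 11.6 kcal/mol at ωB97M-V/def2-TZVP. We take two of those steps singly. In electronic energy in the gas phase, the change from B3LYP-D3(BJ)/def2-SVP to M06-2X/6-31G(d)//B3LYP-D3(BJ)/def2-SVP raises the barrier, counted from the separated molecules, by 1.8 kcal/mol. Beside that shift, in electronic energy in the gas phase, the change from B3LYP-D3(BJ)/def2-SVP to ωB97X-D/def2-SVP//B3LYP-D3(BJ)/def2-SVP raises the barrier, counted from the separated molecules, by 3.0 kcal/mol.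

Let us follow the step to its end. The path closes with a -51.7 kcal/mol reaction energy in electronic energy between the minima at the two ends of the path at ωB97M-V/def2-TZVP//B3LYP-D3(BJ)/def2-SVP in the gas phase. The same two ends give a -52.4 kcal/mol reaction energy in electronic energy between the minima at the two ends of the path at B3LYP-D3(BJ)/def2-SVP in the gas phase. We also have a -61.7 kcal/mol reaction energy in electronic energy between the separate, relaxed molecules of the two sides at ωB97M-V/def2-TZVP//B3LYP-D3(BJ)/def2-SVP in the gas phase. The blind forecast of -46.0 kcal/mol for the reaction energy in electronic energy between the separate, relaxed molecules of the two sides at ωB97M-V/def2-TZVP//B3LYP-D3(BJ)/def2-SVP in the gas phase lies 15.7 kcal/mol over the calculated value.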